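Question: how does the ring of `CC1C(O)=NC1(C)C` open to give `C/C=C(\O)N=C(C)C`, where on the path does the energy top out, and how high is the barrier?

Start with the labelled reaction, `C[CH:6]1[C:2](O)=[N:7][C:4]1(C)C>>C/[CH:6]=[C:2](\O)[N:7]=[C:4](C)C`. The reactant holds a ring of four atoms: C6, C2, N7 and C4. C6 bears one methyl group and one hydrogen. C2 bears a hydroxyl group and is drawn with a double bond to N7. C4 bears two methyl groups and is joined by single bonds to N7 and to C6. In the product the same four atoms stand in an open chain, with C6 at one end and C4 at the other, and every substituent stays on the atom that bore it.

Comparing the two drawings gives the list of changes. C4-C6 breaks, and it is the only bond of the ring that is lost. C6-C2 rises to a double bond. C2-N7 drops to a single bond. C4-N7 rises to a double bond. No new bond between atoms is made, and the four reacting atoms are the ring atoms themselves, so the transition state has them in a ring of four atoms.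

What the drawings leave open is put as questions. How long is C4-C6 at the top of the path, and what bond order does it keep there? Where in the stretch of bond changes does the transition state lie? How high is the barrier?

Two conventions come before any number. For the bonds, bond orders are Wiberg bond orders in the IAO basis and charges are IAO charges. For the energies, barriers are counted from the minimum at the reactant end of the path; unless something else is named they are given in electronic energy, in the gas phase, at B3LYP-D3(BJ)/def2-SVP.

Now walk along the path from the ring toward the chain, with the eye on the breaking bond C4-C6 between the carbon with two methyl groups and the carbon with one. In the calculation, at 51% of the stretch of the path in which the bonds change the electronic energy at B3LYP-D3(BJ)/def2-SVP in the gas phase is 34.6 kcal/mol above the minimum at the reactant end of the path, with C4-C6 at 2.22 Å (bond order 0.49). As for the place of the saddle point, the transition state comes at 53% of the stretch of the path in which the bonds change. Judged by how far the bond changes have come, the transition state is central.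

The top of this path corresponds to a barrier of 34.6 kcal/mol in electronic energy above the minimum at the reactant end of the path at B3LYP-D3(BJ)/def2-SVP in the gas phase. On the same geometries the second method yields a barrier of 39.1 kcal/mol in electronic energy above the minimum at the reactant end of the path at ωB97M-V/def2-TZVP//B3LYP-D3(BJ)/def2-SVP in the gas phase.

Does the path pause anywhere between ring and chain? According to the computed profile, the path runs in one stage.

What remains is the product side of the summit. The thing to look at there is again the distance between C4 and C6 and what is left of the bond between them, next to the energy at that place. Beyond the saddle point, at 76% of the stretch of the path in which the bonds change the electronic energy at B3LYP-D3(BJ)/def2-SVP in the gas phase is 29.8 kcal/mol above the minimum at the reactant end of the path, with C4-C6 at 2.44 Å (bond order 0.21).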